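On the board we have `N/[C:1](=[N:7]\C(=O)O)[CH:4]=O`: a central carbon that carries an amino group, a formyl group and a double bond to a nitrogen, and that nitrogen bears a carboxylic acid group. In `[NH2+]=[C-:1][N:7](C(=O)O)[CH:4]=O` the formyl group sits on the nitrogen. One bond forms, C4-N7, and one bond breaks, C1-C4.

Reactant end of the path, transition state, product end: in that order, the labelled atoms' IAO charges, at B3LYP-D3(BJ)/def2-SVP, in e: C1 0.24, 0.11, -0.12; C4 0.25, 0.29, 0.33; N7 -0.38, -0.26, -0.19. C1 is the central carbon, drawn with a formal negative charge in the product next to the positively drawn amino nitrogen, and among the labelled atoms C1 has become more negative by 0.13 e on the way to the transition state, more than any other. N7 is the nitrogen that holds the carboxylic acid group and receives the formyl carbon, and on the way to the transition state N7 has become more positive by 0.12 e: the largest such shift among the labelled atoms.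

Again reactant end, transition state, product end of the path: the Wiberg orders (IAO basis, at B3LYP-D3(BJ)/def2-SVP) of the bonds that change: C4-N7 0.04, 0.63, 1.01; C1-C4 0.96, 0.60, 0.03; C1-N7 1.56, 1.33, 1.20. The bond from C1 to the amino nitrogen also changes, from single to double as drawn, but is not included in these orders or in the sums below. We look at the formyl carbon C4, which sits between its old partner and its new one in a ring of three reacting atoms at the transition state, and of the bonds that form or break, C4-N7, which forms, has come furthest at the transition state, 60% of its change in bond order, and C1-C4, which breaks, least, 39%. The synchronicity at the transition state is 0.78: it is counted only over the bonds that form or break (C4-N7 and C1-C4), not over those that only change their order, and 1 would mean that all of them have gone through the same share of their change in bond order. The Wiberg orders of an atom's own changing bonds, summed at the reactant end of the path, then at the transition state, then at the product end: C1 (C1-C4 and C1-N7): 2.52, 1.93, 1.23, with a value at the transition state that is neither its lowest nor its highest by as much as 0.10; N7 (C4-N7 and C1-N7): 1.60, 1.96, 2.21, with a value at the transition state that is neither its lowest nor its highest by as much as 0.10. For the walk of the formyl group from carbon to nitrogen the calculation gives a barrier of 50.9 kcal/mol in electronic energy above the minimum at the reactant end of the path at ωB97M-V/def2-TZVP//B3LYP-D3(BJ)/def2-SVP in the gas phase.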